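`C[C@@H]1[C@@H](S(C)(=O)=O)[C@H:8]2[N:9]=[N:7][C@:4]1(C)[N:1]=[N:6]2`

We start with the bonds. C4-N1 breaks and N6-C8 breaks, and on the drawn structures no new bond forms between atoms that were apart. C4-N7 rises to a double bond, C8-N9 rises to a double bond, and N9-N7 drops to a single bond. The atoms N1 and N6 leave as `N#N`.

So our molecule is `C[C@@H]1[C@@H](S(C)(=O)=O)[C@H:8]2[N:9]=[N:7][C@:4]1(C)[N:1]=[N:6]2`, with C4 and C8 as its two bridgeheads. C4 carries a methyl group, and the sulfonyl group stands on a carbon of the remaining two-carbon bridge. What stays behind is `CC1=NN=C[C@H](S(C)(=O)=O)[C@H]1C`, a six-membered ring.

How high is the saddle point between these two sides? And when one of us says "the barrier" of this loss of dinitrogen, which number is meant, and what kind of energy is it?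

We need a convention before any energy goes on the board: what follows is electronic energy at ωB97M-V/def2-TZVP on geometries from B3LYP-D3(BJ)/def2-SVP in the gas phase wherever nothing else is named, with each barrier counted from the reactant at its lowest located minimum. For the saddle point of this step, the calculation finds a barrier in electronic energy above the reactant at its lowest located minimum at ωB97M-V/def2-TZVP//B3LYP-D3(BJ)/def2-SVP in the gas phase that comes to 11.4 kcal/mol.

Now we walk through the kinds of energy, one at a time, while the saddle point itself stays the same structure. Zero-point energy is the next entry, and we write a barrier in electronic energy with zero-point energy above the reactant at its lowest located minimum at ωB97M-V/def2-TZVP//B3LYP-D3(BJ)/def2-SVP in the gas phase that comes to 9.5 kcal/mol. Going from electronic energy to electronic energy with zero-point energy at B3LYP-D3(BJ)/def2-SVP in the gas phase lowers the barrier, counted from the reactant at its lowest located minimum, by 1.9 kcal/mol.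

Enthalpy comes next on the board, as a barrier in enthalpy above the reactant at its lowest located minimum at ωB97M-V/def2-TZVP//B3LYP-D3(BJ)/def2-SVP in the gas phase that comes to 9.8 kcal/mol. Going from electronic energy to enthalpy at B3LYP-D3(BJ)/def2-SVP in the gas phase lowers the barrier, counted from the reactant at its lowest located minimum, by 1.6 kcal/mol.

The free energy of activation is the free energy of the saddle point minus that of the reactant, the quantity that enters the rate of crossing. With harmonic vibrations throughout, our entry is a barrier in free energy (harmonic, 1 atm) above the reactant at its lowest located minimum at ωB97M-V/def2-TZVP//B3LYP-D3(BJ)/def2-SVP in the gas phase that comes to 9.2 kcal/mol.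

Now we change the treatment of the low modes, and the board carries a barrier in free energy (low modes after Grimme, 1 atm) above the reactant at its lowest located minimum at ωB97M-V/def2-TZVP//B3LYP-D3(BJ)/def2-SVP in the gas phase that comes to 9.3 kcal/mol.

The standard state is the last thing on our list. Keeping the low modes after Grimme, we write a barrier in free energy (low modes after Grimme, 1 M) above the reactant at its lowest located minimum at ωB97M-V/def2-TZVP//B3LYP-D3(BJ)/def2-SVP in the gas phase that comes to 9.3 kcal/mol. Going back to the harmonic treatment, the final entry is a barrier in free energy (harmonic, 1 M) above the reactant at its lowest located minimum at ωB97M-V/def2-TZVP//B3LYP-D3(BJ)/def2-SVP in the gas phase that comes to 9.2 kcal/mol.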